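Two bonds have to be broken in `O=[C:9]1[O:4][C@H:2]2[CH:11]=[CH:3][C@:8]1(C(F)(F)F)[C:10](C1CC1)=[CH:7]2>>O=[C:9]=[O:4].FC(F)(F)[c:8]1[cH:3][cH:11][cH:2][cH:7][c:10]1C1CC1`: C8-C9 and C2-O4, and every other change lies between atoms already joined. As drawn, from left to right, this step is a retro-Diels-Alder loss of carbon dioxide from the bicyclic adduct of a 2-pyrone and an alkyne. The reactant `O=[C:9]1[O:4][C@H:2]2[CH:11]=[CH:3][C@:8]1(C(F)(F)F)[C:10](C1CC1)=[CH:7]2` is a bridged lactone with two bridgeheads, C2 and C8, linked by three two-atom bridges: the lactone unit O4-C9, the alkene C3-C11 and the alkene C10-C7. C9 is the carbonyl carbon of the lactone, and O4 is its ring oxygen. The bridgehead C2 carries a hydrogen and the ring oxygen O4. The bridgehead C8 carries the trifluoromethyl group and the carbonyl carbon C9. C10, the alkene carbon joined to C8, carries a cyclopropyl group. With C8-C9 and C2-O4 gone, C9 and O4 leave as one unit with the carbonyl oxygen: this is carbon dioxide, `O=[C:9]=[O:4]`, and in it O4-C9 rises to a double bond. The remaining carbon ring is the benzene ring of `FC(F)(F)[c:8]1[cH:3][cH:11][cH:2][cH:7][c:10]1C1CC1`, with the trifluoromethyl group on C8 and the cyclopropyl group on the adjacent C10. C8-C3, C8-C10, C11-C2 and C2-C7, drawn single in the reactant, gain double-bond character. C3-C11 and C10-C7, drawn double in the reactant, are benzene ring bonds in the product. C2 and C8 each have four neighbours in the reactant and three in the product. Both are stereocentres in the reactant, and the product ring has none. In this class one molecule becomes two; a single level serves throughout, B3LYP-D3(BJ)/def2-SVP in the gas phase, for geometries and harmonic frequencies too; both reaction energies are differences between the separate, relaxed molecules of the two sides, product side less reactant side; 298.15 K, every species an ideal gas at 1 atm. This step's reaction energy is -48.0 kcal/mol in electronic energy and -61.8 kcal/mol in free energy: a correction of -13.8 kcal/mol. By itself the entropy term is -13.2 kcal/mol: each of the two products has translation and rotation of its own, where the one reactant had a single share; the rest of the correction, -0.6 kcal/mol, is zero-point energy and thermal enthalpy. Leaving the class aside and counting all 8,144 computed steps in which one molecule becomes two, none larger than 24 non-hydrogen atoms, the correction has a median of -15.1 kcal/mol, and four in five lie between -17.1 kcal/mol and -13.3 kcal/mol; so a step of no known class is estimated by its electronic reaction energy less 15.1 kcal/mol, with 2.0 kcal/mol as the margin. That margin comes from the steps counted, most of which lose a small molecule, and does not hold for every class: many steps that split a molecule take off about 18 kcal/mol. Set apart as this class, 367 counted steps show a median correction of -13.5 kcal/mol, with -14.4 kcal/mol to -12.9 kcal/mol for four in five; the step told here stands inside that range. The class's rule gives a further step's reaction energy in free energy as its electronic reaction energy less 13.5 kcal/mol, give or take 0.9 kcal/mol, that range's farthest reach from its median; neither margin says how accurate a reaction energy is at this level: each measures the spread of the correction. Here the rule by the count of molecules yields -63.1 kcal/mol and the calculation -61.8 kcal/mol: a gap of 1.3 kcal/mol, inside that rule's margin of 2.0 kcal/mol. The class's rule on this step: -48.0 kcal/mol less 13.5 kcal/mol gives -61.5 kcal/mol, 0.3 kcal/mol from the computed -61.8 kcal/mol, inside the class's margin of 0.9 kcal/mol; of the two the class's rule lands nearer.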